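Notes to self on this step: `COC(=O)[c:2]1[cH:8][cH:6]oc(=O)[cH:9]1.CC(=O)[C:1]#[CH:4]>>COC(=O)[C:2]1=[CH:8][C@@H:6]2OC(=O)[C@H:9]1[CH:4]=[C:1]2C(C)=O`. As drawn, from left to right, this step is a Diels-Alder reaction of a 2-pyrone with an alkyne. Bonds to make: C9-C4 and C6-C1, two new carbon-carbon single bonds. None has to break. The remaining changes sit in bonds already there: C9-C2 and C8-C6 each drop to a single bond, C2-C8 rises to a double bond, and the C4-C1 triple bond of the alkyne stands as a double bond in the product.

The pyrone is a six-membered ring of five carbons and one oxygen. Going round from C2, the ring runs through C8, C6, the ring oxygen, the lactone carbonyl carbon and C9, then closes back on C2. C2 carries a methyl ester group and no hydrogen; C8, C6 and C9 carry one hydrogen each. The alkyne is a four-carbon ketone: C4 is the terminal carbon with its hydrogen, and C1 carries the acetyl group.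

At the new bonds, C6 has the ring oxygen as a neighbour and C9 has the lactone carbonyl carbon and C2, the carbon with the ester. The acetyl-bearing C1 bonds to C6, and the hydrogen-bearing C4 bonds to C9.

The product is a single bicyclic lactone. Three bridges of two atoms each join C6 to C9: C8 and C2, C1 and C4, and the ring oxygen with the carbonyl carbon. C6 and C9, each with one hydrogen, are drawn with a defined configuration.

Electronic energies in the gas phase are used throughout; the two levels differ in how the energy is computed, not in the structures: the geometries are those of B3LYP-D3(BJ)/def2-SVP; a reaction energy is the difference between the separate, relaxed molecules of the two sides. At M06-2X/def2-TZVP this step's reaction energy is -42.2 kcal/mol; at ωB97M-V/def2-TZVP it is -46.5 kcal/mol: a shift of -4.3 kcal/mol. In this class, with 389 steps counted, the median shift is -4.9 kcal/mol and eight of ten fall between -5.9 kcal/mol and -4.3 kcal/mol; this step, one of those counted, lies at the upper end of that span. For a further step of this class, take 4.9 kcal/mol off the value at M06-2X/def2-TZVP, and the result estimates that step's reaction energy at ωB97M-V/def2-TZVP, usually to within 1.0 kcal/mol (how far that span reaches from its median); the margin tells how well the one level can stand in for the other in this class, not how accurate either is. Applied to this step, the rule turns -42.2 kcal/mol into -47.1 kcal/mol (less 4.9 kcal/mol); the calculation at ωB97M-V/def2-TZVP has -46.5 kcal/mol; the two values lie 0.6 kcal/mol apart, inside the margin.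

How often such an estimate holds was counted on some computed cases of the class; for further cases it may hold less often.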